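What did the forecaster have to go on? Only the two drawn molecules, the list of bonds that change, and the setting of the calculation; it had no energy, no length and no bond order. The drawing itself is plain enough: partner A is `[CH2:1]=[CH:3][C:8](=[CH2:2])C`, which bears C1, C2, C3 and C8, and partner B is `O=C1[CH:4]=[CH:9]C(=O)C(F)=C1`, which bears C4 and C9. Partner A is a chain of four carbon atoms with a methyl group on C8. Partner B is a six-membered ring with two carbonyl groups, a fluorine on one ring double bond and only hydrogen on the other, C4-C9. The product as drawn has C1-C4 and C2-C9 as new bonds, and a new six-membered ring is fused to the old one.

From the structures one would expect a barrier that is easy to cross. The forecaster reasoned that two carbonyl groups beside C4-C9 should make partner B hungry for electrons, and that the remote fluorine should add to this. It thought the methyl group would help on the side of partner A, though weakly. For the lengths, the forecaster argued that C2 should carry the larger weight in the donating orbital, since it stands next to the carbon with the methyl group. It reasoned that C9 should be the more electrophilic end of the double bond. Both bonds were therefore expected to differ, with C2-C9 guessed as the shorter contact and C1-C4 as the longer one. With long forming bonds and a large expected release of energy, the forecaster concluded that the saddle point should lie close to the starting molecules.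

What has to be known before anything else? That there is one saddle point of the right kind. The optimised exo structure, in which the reacting atoms form a ring of six atoms, has a single imaginary frequency of 431i cm-1. How long are the two contacts in it? One end shows a C1-C4 distance of 2.25 Å at the transition state, and the forecast of 2.35 Å for C1-C4 was 0.10 Å too long, which counts as a hit. At the other end the geometry has a C2-C9 distance of 2.27 Å; here the forecast of 2.15 Å for C2-C9 was 0.12 Å too short, which counts as a hit. Set side by side, C1-C4 at the transition state, 2.25 Å, and C2-C9, 2.27 Å, are about the same.

A length alone does not say how much bonding is there. For that a convention is needed: the charges are IAO charges and the bond orders are of Wiberg's kind, in the IAO basis. On this count, on average the two forming bonds stand at 34% of their change in bond order at the transition state, and the calculation assigns a synchronicity of 0.98 at the transition state. On the place of the saddle point along the path, the blind forecast that the transition state would be early holds: the saddle point is early.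

What does reaching this geometry cost? A convention comes before the answer: energies are given in electronic energy with zero-point energy at B3LYP-D3(BJ)/def2-SVP in the gas phase, unless something else is named, and a barrier is counted from the separated molecules. Split into its parts, the 20.3 kcal/mol of electronic energy to distort partner A, the 8.8 kcal/mol of electronic energy to distort partner B and the electronic interaction energy of -19.8 kcal/mol between them add up to the barrier of 9.3 kcal/mol in electronic energy above the separated molecules at B3LYP-D3(BJ)/def2-SVP in the gas phase. How much does the choice of functional matter? Two single-point values give an idea: the same geometries yield a barrier of 16.5 kcal/mol in electronic energy with zero-point energy above the separated molecules at M06-2X/def2-TZVP//B3LYP-D3(BJ)/def2-SVP in the gas phase. They also yield a barrier of 14.8 kcal/mol in electronic energy with zero-point energy above the separated molecules at ωB97X-D/def2-SVP//B3LYP-D3(BJ)/def2-SVP in the gas phase. The value to be judged is that of the geometry's own level, where the calculation finds a barrier of 10.6 kcal/mol in electronic energy with zero-point energy above the separated molecules at B3LYP-D3(BJ)/def2-SVP in the gas phase. The blind forecast of 14.0 kcal/mol for the barrier in electronic energy with zero-point energy above the separated molecules at B3LYP-D3(BJ)/def2-SVP in the gas phase was 3.4 kcal/mol too high.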